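`C1COC([C@H:3]2[CH:6]=[CH:2][S:8]2)O1`

Which bonds have to be made and broken among S8, C3, C6 and C2 in `C1COC([C@H:3]2[CH:6]=[CH:2][S:8]2)O1>>C1COC(/[CH:3]=[CH:6]/[CH:2]=[S:8])O1`?

The step drawn here, read from left to right, is a four-electron ring opening of a 2H-thiete.

What is the reactant? It is a four-membered ring of one sulfur and three carbons, with one carbon-carbon double bond. S8 is bonded to C2 and C3, and the double bond lies between C2 and C6.

What is the product? It is an open chain that runs S8, C2, C6, C3 and ends in a carbon-sulfur double bond.

What changes in the bonds? S8-C3 breaks, and no bond forms between atoms that were apart. S8-C2 rises to a double bond, C6-C3 rises to a double bond, and C2-C6 drops to a single bond.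

What sits at the reacting atoms? The substituent is a five-membered ring of two oxygens and three carbons. C3 bears it through the ring carbon between the oxygens, and C3 also bears one hydrogen. C3 is a stereocentre in the reactant, and the double bond C6-C3 is drawn trans in the product. C2 and C6 each bear one hydrogen.

Reaction energies are differences between the reactant and the product, each at its lowest located minimum; the geometries come from B3LYP-D3(BJ)/def2-SVP and stay the same at both levels; all energies are electronic energies in the gas phase.

From M06-2X/def2-TZVP to ωB97M-V/def2-TZVP this step's reaction energy goes from -3.7 kcal/mol to -2.5 kcal/mol: a shift of +1.2 kcal/mol.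

Among the 106 steps counted for this class, the shift has its median at +1.4 kcal/mol; +0.6 kcal/mol to +2.1 kcal/mol holds eight of ten; this step, one of those counted, lies inside that span.

Given a further step of the class, the class's rule gives that step's reaction energy at ωB97M-V/def2-TZVP as the one at M06-2X/def2-TZVP plus 1.4 kcal/mol, with a margin of 0.8 kcal/mol, as far as that span reaches from the median; the margin tells how well the one level can stand in for the other in this class, not how accurate either is; the margin, 0.8 kcal/mol, is more than half of the median's 1.4 kcal/mol: the rule tells which way the reaction energy shifts rather than by how much.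

Worked on this step, -3.7 kcal/mol plus 1.4 kcal/mol makes -2.3 kcal/mol, where ωB97M-V/def2-TZVP gives -2.5 kcal/mol; the two values lie 0.2 kcal/mol apart, inside the margin; the rule aside, 1.2 kcal/mol separates the value at M06-2X/def2-TZVP from the value at ωB97M-V/def2-TZVP.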